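When the azide `CC[N:3]=[N+:2]=[N-:7]` adds across the ring double bond of `N#CC[C:8]1=[CH:6]CCCC1`, which of the two possible orientations has the lower barrier? The answer starts from the atoms that must react. In the azide, N3 carries the ethyl group, N2 is the central nitrogen and N7 is the terminal nitrogen, with no group on it. In the alkene, both ends of the double bond belong to a six-membered ring. C8 carries the cyanomethyl group, and C6 carries one hydrogen. The two ends of the azide can meet these two carbons in two ways.

The first path puts the cyanomethyl-bearing carbon at the substituted nitrogen: `CC[N:3]=[N+:2]=[N-:7].N#CC[C:8]1=[CH:6]CCCC1>>CC[N:3]1[N:2]=[N:7][C@@H:6]2CCCC[C@:8]12CC#N`. Here N3-C8 and N7-C6 form. The second path puts the cyanomethyl-bearing carbon at the terminal nitrogen: `CC[N:3]=[N+:2]=[N-:7].N#CC[C:8]1=[CH:6]CCCC1>>CC[N:3]1[N:2]=[N:7][C@:8]2(CC#N)CCCC[C@H:6]12`. Here N3-C6 and N7-C8 form. On both paths C8-C6 drops to a single bond and N3-N2 drops to a single bond. The atoms N3, N2, N7, C6 and C8 end up in a new five-membered ring fused to the six-membered one.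

The forecaster reasoned that C6 would be the more nucleophilic end of the double bond and that C8 would tolerate positive character. It reasoned that N7 would act as the electrophilic end approached by C6 and that N3 would close onto C8. The forecaster judged that this matching would give the first path. The forecaster thought that the ethyl group on N3 meeting the cyanomethyl arm on C8 would bring a penalty, but it judged that this penalty would be smaller than the electronic preference. The forecaster expected that the first path would have the lower barrier.

What follows is electronic energy at ωB97M-V/def2-TZVP on geometries from B3LYP-D3(BJ)/def2-SVP in the gas phase, with each barrier counted from the separated molecules, wherever nothing else is named. As to the two barriers, the blind forecast that the cyanomethyl-bearing carbon at substituted nitrogen path would have the lower barrier does not hold: the barrier in electronic energy above the separated molecules at ωB97M-V/def2-TZVP//B3LYP-D3(BJ)/def2-SVP in the gas phase on the cyanomethyl-bearing carbon at substituted nitrogen path, 20.4 kcal/mol, and that on the cyanomethyl-bearing carbon at terminal nitrogen path, 20.5 kcal/mol, are about the same.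

Each path can now be followed to its transition state, where the reacting atoms form a ring of five atoms. By bond order is meant the Wiberg bond order in the IAO basis, by charge the IAO charge, at B3LYP-D3(BJ)/def2-SVP. N7-C6 at the transition state of the cyanomethyl-bearing carbon at substituted nitrogen path, 2.08 Å, is shorter than N3-C8, 2.14 Å. On the other path, N3-C6 at the transition state of the cyanomethyl-bearing carbon at terminal nitrogen path, 2.13 Å, and N7-C8, 2.11 Å, are about the same. In terms of position along the reaction, the transition state is early in both paths.

Set against each other, the barrier in electronic energy above the separated molecules at ωB97M-V/def2-TZVP//B3LYP-D3(BJ)/def2-SVP in the gas phase of the cyanomethyl-bearing carbon at terminal nitrogen path and that of the cyanomethyl-bearing carbon at substituted nitrogen path lie 0.1 kcal/mol apart, which counts as about the same. The cyanomethyl-bearing carbon at substituted nitrogen path and the cyanomethyl-bearing carbon at terminal nitrogen path lie too close to name a winner.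

The bare azide end comes next, and the charge on N7 at the transition state of the cyanomethyl-bearing carbon at substituted nitrogen path, -0.19 e, and that at the transition state of the cyanomethyl-bearing carbon at terminal nitrogen path, -0.21 e, are about the same. For the two products, the reaction energy in electronic energy between the separate, relaxed molecules of the two sides at ωB97M-V/def2-TZVP//B3LYP-D3(BJ)/def2-SVP in the gas phase on the cyanomethyl-bearing carbon at substituted nitrogen path, -31.0 kcal/mol, is higher than that on the cyanomethyl-bearing carbon at terminal nitrogen path, -33.1 kcal/mol. The two saddle points can also be read at the level used for the geometries, where the barrier in electronic energy above the separated molecules at B3LYP-D3(BJ)/def2-SVP in the gas phase on the cyanomethyl-bearing carbon at substituted nitrogen path, 13.6 kcal/mol, and that on the cyanomethyl-bearing carbon at terminal nitrogen path, 13.3 kcal/mol, are about the same.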